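In `COC(OC)[C@H]1CC/[C:4](=[O+:5]/[O-:2])[CH2:1]C1>>COC(OC)[C@H]1CC[C:4]([O:5][OH:2])=[CH:1]C1` H1-O2 has to form and H1-C1 has to break. The hydrogen H1 leaves the ring carbon C1 and settles on O2, the end oxygen, which is bound to O5.

As drawn, from left to right, this step is a 1,4-shift of a hydrogen from the syn alkyl group of a carbonyl oxide to its end oxygen.

What else changes in the drawing? The reactant has a six-membered carbon ring, with O5 attached to the ring carbon C4. O5 bears a formal positive charge and O2 a formal negative charge, while the product has no formal charges. C1-C4 rises to a double bond, and C4-O5 drops to a single bond. The ring remains six-membered, and its dimethoxymethyl group stands unchanged on both sides as drawn.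

At which level were these structures found? The saddle point and the minima on both sides were optimised at B3LYP-D3(BJ)/def2-SVP in gas phase. Every other level here is a single point on those geometries. How high is the barrier at each level, what is the energy of the whole step, and how far does each number lie from the one at the geometry's own level?

The barrier comes next. What follows is electronic energy at B3LYP-D3(BJ)/def2-SVP in the gas phase, with each barrier counted from the reactant at its lowest located minimum, wherever nothing else is named. The way of H1 from C1 to O2 meets a 15.4 kcal/mol barrier above the reactant at its lowest located minimum, in electronic energy at B3LYP-D3(BJ)/def2-SVP in the gas phase. The first single point on that saddle point shows a 15.3 kcal/mol barrier above the reactant at its lowest located minimum, in electronic energy at B3LYP/def2-SVP//B3LYP-D3(BJ)/def2-SVP in the gas phase. The next level, with its basis set unchanged, brings a 15.3 kcal/mol barrier above the reactant at its lowest located minimum, in electronic energy at ωB97X-D/def2-SVP//B3LYP-D3(BJ)/def2-SVP in the gas phase. Keeping that functional and changing the basis set, the calculation has a 17.7 kcal/mol barrier above the reactant at its lowest located minimum, in electronic energy at ωB97X-D/6-311+G(d,p)//B3LYP-D3(BJ)/def2-SVP in the gas phase. A further functional on that basis set shows a 16.6 kcal/mol barrier above the reactant at its lowest located minimum, in electronic energy at M06-2X/6-311+G(d,p)//B3LYP-D3(BJ)/def2-SVP in the gas phase.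

Now the far end of the step, where the former H1 is bound to O2 and the ring carries its drawn double bond. Across the whole step the calculation has a -18.3 kcal/mol reaction energy between the reactant and the product, each at its lowest located minimum, in electronic energy at B3LYP-D3(BJ)/def2-SVP in the gas phase. Beside it stands a -18.5 kcal/mol reaction energy between the reactant and the product, each at its lowest located minimum, in electronic energy at B3LYP/def2-SVP//B3LYP-D3(BJ)/def2-SVP in the gas phase. Then comes a -19.6 kcal/mol reaction energy between the reactant and the product, each at its lowest located minimum, in electronic energy at ωB97X-D/def2-SVP//B3LYP-D3(BJ)/def2-SVP in the gas phase. Next stands a -17.8 kcal/mol reaction energy between the reactant and the product, each at its lowest located minimum, in electronic energy at ωB97X-D/6-311+G(d,p)//B3LYP-D3(BJ)/def2-SVP in the gas phase. The series closes with a -22.5 kcal/mol reaction energy between the reactant and the product, each at its lowest located minimum, in electronic energy at M06-2X/6-311+G(d,p)//B3LYP-D3(BJ)/def2-SVP in the gas phase.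

What remains is the distance of each barrier from the one at the geometry's own level. Taking the levels in the order used above, in electronic energy in the gas phase, the change from B3LYP-D3(BJ)/def2-SVP to B3LYP/def2-SVP//B3LYP-D3(BJ)/def2-SVP moves the barrier, counted from the reactant at its lowest located minimum, by 0.1 kcal/mol: the two values count as about the same. For the second single point, in electronic energy in the gas phase, the change from B3LYP-D3(BJ)/def2-SVP to ωB97X-D/def2-SVP//B3LYP-D3(BJ)/def2-SVP moves the barrier, counted from the reactant at its lowest located minimum, by 0.1 kcal/mol: the two values count as about the same. With the basis set changed, in electronic energy in the gas phase, the change from B3LYP-D3(BJ)/def2-SVP to ωB97X-D/6-311+G(d,p)//B3LYP-D3(BJ)/def2-SVP raises the barrier, counted from the reactant at its lowest located minimum, by 2.3 kcal/mol. Finally, in electronic energy in the gas phase, the change from B3LYP-D3(BJ)/def2-SVP to M06-2X/6-311+G(d,p)//B3LYP-D3(BJ)/def2-SVP raises the barrier, counted from the reactant at its lowest located minimum, by 1.2 kcal/mol.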